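`C[C:8](C)(C(=O)C(F)(F)F)[C:6](=O)[N:5]=[N+:2]=[N-:7]>>C[C:8](C)(C(=O)C(F)(F)F)[N:5]=[C:6]=O.[N:2]#[N:7]`

`CC[C:8](C)(C)[C:6](=O)[N:5]=[N+:2]=[N-:7]>>CC[C:8](C)(C)[N:5]=[C:6]=O.[N:2]#[N:7]`

One class holds both reactions shown: taken from left to right as drawn, either one is a Curtius rearrangement.

The trifluoroacetyl member and the ethyl member share one reacting end: C8 carries two methyl groups and is bonded to C6, and C6 carries the carbonyl oxygen and the azide chain of N5, N2 and N7. On the left-hand side of each reaction stands one molecule, an acyl azide. On the right-hand side stand two molecules: an isocyanate, in which C8 carries the chain of N5, C6 and oxygen, and a nitrogen molecule made of N2 and N7. In both members the right-hand side has a new bond, C8-N5, that the left-hand side lacks. C8-C6 is lost, and N5-N2 is lost. C6-N5 rises to a double bond, and N2-N7 rises to a triple bond. The one group that is changed is the remaining group on C8: a trifluoroacetyl group in the trifluoroacetyl member, an ethyl group in the ethyl member. On both sides this group sits directly on C8, an atom whose bonds change. It stands next to C6 on the left-hand side and next to N5 on the right-hand side, with C8 between them.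

A reaction energy is, for both members, the difference between the separate, relaxed molecules of the two sides, left-hand side subtracted from right-hand side; the four numbers rest on the structures optimised at B3LYP-D3(BJ)/def2-SVP, on which the harmonic frequencies are computed at the same level; the four reaction energies are computed at B3LYP-D3(BJ)/def2-SVP for the gas phase; which member has the lower, that is the more negative, reaction energy is said only for differences above 1.0 kcal/mol; a molecule's zero-point-corrected energy takes in, beside the electronic energy, the energy that its harmonic vibrations keep at absolute zero.

The trifluoroacetyl member's reaction energy in electronic energy amounts to -44.2 kcal/mol, the ethyl member's to -45.9 kcal/mol; the ethyl member's reaction energy is the lower of the two, by 1.7 kcal/mol.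

For the reaction energy in the zero-point-corrected energy the calculation returns -46.7 kcal/mol for the trifluoroacetyl member and -48.5 kcal/mol for the ethyl member; the two differ by 1.8 kcal/mol, with the ethyl member the lower.

On paper, the ethyl member's reaction forwards and the trifluoroacetyl member's backwards add up to an exchange, whose energy is the ethyl member's reaction energy less the trifluoroacetyl member's.

Between electronic energy and the zero-point-corrected energy the shifts in reaction energy are -2.5 kcal/mol for the trifluoroacetyl member, -2.6 kcal/mol for the ethyl member; with its sign, the difference is -1.7 kcal/mol before and -1.8 kcal/mol after the change, 0.1 kcal/mol apart.

For this class the count runs over 297 pairs, which draw on 203 reactions: signs aside, the median is 2.6 kcal/mol for a reaction energy's shift and 0.1 kcal/mol for a difference's change, and 0.2 kcal/mol bounds the change in eight pairs out of ten; 148 pairs can be ranked in electronic energy, and in the zero-point-corrected energy the ranking is unchanged in 138, reversed in none and lost, as too close, in 10; this pair was itself counted for the class.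

Given a further pair from this class, the difference in the zero-point-corrected energy can be put equal to the one in electronic energy, a rule that is off by 0.2 kcal/mol or less eight times out of ten; of the 148 ranked pairs the ranking survives in 138; a difference changes by 0.1 kcal/mol in the median, a reaction energy on its own shifts by 2.6 kcal/mol: at least twice as much; the counts compare one setting with the other and give no verdict on the harmonic treatment.

Carried over unchanged, this pair's difference would be off by 0.1 kcal/mol, within the 0.2 kcal/mol allowed; the ranking is the same both times: the ethyl member lies lower in electronic energy and in the zero-point-corrected energy.

How often such an estimate holds was counted on some computed cases of the class; for further cases it may hold less often.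

On the same geometries the more reliable ωB97M-V/def2-TZVP gives electronic reaction energies of -53.8 kcal/mol for the trifluoroacetyl member and -55.2 kcal/mol for the ethyl member.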